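A: Begin with what the forecaster could see. It had the drawn structures, `[CH2:7]=[CH:6][CH2:9][S:5][C:3](=[CH2:4])c1ccccc1` going to `C=CCCC(=S)c1ccccc1`, the list of bonds that change, and the level and medium of the question. It saw no computed energy, no length and no bond order.

B: And what do the drawings alone say?

A: An allyl group hangs on sulfur, and the sulfur sits on a vinyl carbon, C3, that also bears the phenyl ring. C4-C7 forms and S5-C9 breaks. C3-S5 rises to a double bond, C9-C6 rises to a double bond, C4-C3 drops to a single bond and C6-C7 drops to a single bond. The reacting atoms are S5, C3 and C4 on one side and C9, C6 and C7 on the other.

B: How did the forecaster get from there to a barrier?

A: The forecaster reasoned that the phenyl group would stabilise both ends about equally. It expected the phenyl group to change the barrier little. The forecaster thought the bond from sulfur to the allyl carbon weak, and it thought the new double bond from carbon to sulfur weak as well. From this it expected a reaction close to thermoneutral and a barrier below that of the oxygen analogue.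

B: And the look of the transition state?

A: The forecaster argued that a nearly thermoneutral step should place the saddle point in the middle of the path. It expected the breaking bond to start long and to be stretched further at the saddle point. The forming carbon-carbon contact should, it thought, have the distance usual for a six-membered array of this kind.

B: Then to the calculation, geometry to begin with. What shape has the saddle point?

A: The reacting atoms form a chair ring of six atoms, and the path has a single stage. The optimised saddle point has C4-C7 measuring 2.10 Å at the transition state, on the way to C4-C7 measuring 1.55 Å at the product end of the path. On that contact, the blind forecast of 2.25 Å for C4-C7 at the transition state was 0.15 Å too long, which counts as a hit.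

B: And the bond at sulfur?

A: It starts with S5-C9 measuring 1.85 Å at the reactant end of the path, and the saddle point shows S5-C9 measuring 2.29 Å at the transition state. The forecast of 2.50 Å for S5-C9 was 0.21 Å too long.

B: How far have the two bonds come in bond order?

A: A word on the measure: the bond orders are of Wiberg's kind, in the IAO basis and the charges are IAO charges, at B3LYP-D3(BJ)/def2-SVP. By that measure C4-C7 has covered 46% of the way to its product bond order at the transition state, and S5-C9 has covered 48% of the way to its product bond order. The four bonds of the frame come along too: the calculation finds a C3-S5 bond order of 1.33, a C9-C6 bond order of 1.42 and a C4-C3 bond order of 1.43. The same structure has a synchronicity of 0.97 at the transition state. As to where the saddle point lies, the blind forecast that the transition state would be central holds: the saddle point is central.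

B: How high is it?

A: The convention comes before the energies: the level is ωB97M-V/def2-TZVP//B3LYP-D3(BJ)/def2-SVP in the gas phase and the energies are given in electronic energy, unless something else is named; a barrier is counted from the reactant at its lowest located minimum. The two sides are linked by a reaction energy in electronic energy between the separate, relaxed molecules of the two sides at ωB97M-V/def2-TZVP//B3LYP-D3(BJ)/def2-SVP in the gas phase that comes to -2.5 kcal/mol. For the climb, the saddle point stands for a barrier of 25.8 kcal/mol in electronic energy above the reactant at its lowest located minimum at ωB97M-V/def2-TZVP//B3LYP-D3(BJ)/def2-SVP in the gas phase.

B: And set against the forecaster's figure?

A: The blind forecast of 25.0 kcal/mol for the barrier in electronic energy above the reactant at its lowest located minimum at ωB97M-V/def2-TZVP//B3LYP-D3(BJ)/def2-SVP in the gas phase was 0.8 kcal/mol too low, which counts as a hit.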